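`C=CC[N+:3](=[CH2:6])[O-:1].COC(=O)[CH:4]=[CH2:9]`

Two bonds have to be made: C6-C9 forms and O1-C4 forms. Nothing is marked as breaking outright. I write the step down as `C=CC[N+:3](=[CH2:6])[O-:1].COC(=O)[CH:4]=[CH2:9]>>C=CC[N:3]1[CH2:6][CH2:9][C@@H:4](C(=O)OC)[O:1]1`. To keep the names straight, partner A is `C=CC[N+:3](=[CH2:6])[O-:1]`, which bears O1, N3 and C6, and partner B is `[CH2:9]=[CH:4]C(=O)OC`, which bears C4 and C9.

I read the drawn structures next. N3 carries a formal positive charge, O1 a formal negative one, and C6 is a methylene end. An allyl group hangs on N3 and takes no part. On the other molecule, C4 carries the ester group and C9 is a methylene end. C6-N3 drops to a single bond. C9-C4 drops to a single bond. The product is a five-membered ring holding O1, N3, C6, C9 and C4, with the ester group on the carbon next to oxygen.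

What is open? How close are the two pairs of atoms at the saddle point? Which of the two new bonds has come further? Which molecule hands over electrons? How high is the climb?

Geometry comes next. The reacting atoms form a ring of five atoms at an exo saddle point, and the optimised structure has 2.05 Å for C6-C9 and 2.27 Å for O1-C4 at the transition state. Lengths of unlike bonds are awkward to set side by side, and I turn to bond orders; by bond order is meant the Wiberg bond order in the IAO basis, by charge the IAO charge, at B3LYP-D3(BJ)/def2-SVP. In that measure the bond order of C6-C9 at the transition state, 0.47, is larger than that of O1-C4, 0.28. I commit to it: at the transition state, C6-C9 is further along than O1-C4. As for the whole event, along the path the bonds change in one stage, and the transition state is early.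

Now the flow of electrons. I look at the frontier orbitals, where the gap from the HOMO of partner A to the LUMO of partner B at B3LYP-D3(BJ)/def2-SVP, 4.7 eV, is smaller than the gap from the HOMO of partner B to the LUMO of partner A at B3LYP-D3(BJ)/def2-SVP, 7.0 eV. The charge count says that partner A has given up 0.07 e of charge at the transition state.

Now the energies. One convention: unless something else is named, an energy here is an electronic energy at ωB97M-V/def2-TZVP on geometries from B3LYP-D3(BJ)/def2-SVP in the gas phase, and a barrier is counted from the complex of the two partners. The climb comes out as a 13.3 kcal/mol barrier in electronic energy above the complex of the two partners at ωB97M-V/def2-TZVP//B3LYP-D3(BJ)/def2-SVP in the gas phase. Where does the step end? The calculation finds a reaction energy in electronic energy between the minima at the two ends of the path at ωB97M-V/def2-TZVP//B3LYP-D3(BJ)/def2-SVP in the gas phase that comes to -26.6 kcal/mol.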